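`[Au+:2]<-1(<-[C:4](c2c([NH2:5])ccc(S(Nc3noc(c3Br)C)(=O)=O)c2)#[C:3]1C)<-[C:1]1N(c2c(cccc2C)C)C=CN1c1c(cccc1C)C>>[Au:2](<-[C:1]1N(c2c(cccc2C)C)C=CN1c1c(cccc1C)C)[C:4]1c2c([NH2+:5][C:3]=1C)ccc(c2)S(=O)(=O)Nc1noc(C)c1Br`

At one end of the drawing sits an isoxazole ring bearing a bromine and a methyl group. A ring carbon of the isoxazole holds the nitrogen of a sulfonamide, whose sulfonyl group joins a benzene ring. That benzene ring carries the amino nitrogen N5 and, on the neighbouring ring carbon, the alkyne carbon C4. C4 is triple-bonded to C3, which bears a methyl group, and both alkyne carbons hold Au2 side-on. In the starting complex Au2 holds a dixylyl imidazolylidene carbene. Structures and energies were obtained with OrbMol v2, a neural network potential. The system is a singly charged cation, computed without a counterion. What happens here is the closure of a five-membered ring by a neighbouring heteroatom on a gold-bound alkyne. In the drawing C3-N5 forms while Au2-C3 breaks.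

The forecaster saw the drawing, the kind of step, the method and a note on the starting form, and no number. The forecaster reasoned that the cationic gold pulled density from the alkyne and made C3 the electrophilic end, with the donating carbene tempering that pull a little and its dimethylphenyl wings leaving the inner side open. It placed the main cost in the endocyclic closure, where the aryl-alkyne frame forced the nitrogen to approach at a poor angle until the alkyne had bent considerably. It also counted against the step the sulfonyl group para to N5, which weakened the nucleophile, and the twist that took the aniline nitrogen out of conjugation with its ring. The methyl group on C3 seemed to hinder mildly while helping to carry positive charge. From all this it judged the barrier moderate. For the end of the step it weighed an unrelieved ammonium centre, with no base to take a proton, against a new carbon-nitrogen bond and a strong gold-carbon sigma bond, and it judged these to cancel almost entirely, leaving the step faintly uphill. It then placed the saddle point fairly late, with gold sliding onto C4 toward a linear vinyl centre.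

The calculation reads as follows. At the saddle point C3-N5 is 2.27 Å, after the step 1.52 Å, and on C3-N5 in the transition state the forecaster named 1.95 Å, which is 0.32 Å too short. Au2-C3 reads 2.71 Å in the transition state, against 2.24 Å before the step and 3.05 Å after the step, and on Au2-C3 at the saddle the forecaster named 2.70 Å, which is 0.01 Å too short. Before the step Au2-C4 is 2.24 Å, at the saddle point 2.08 Å, after the step 2.04 Å. C4-C3 reads 1.26 Å at the saddle, against 1.23 Å before the step and 1.33 Å after the step. The angle Au2-C4-C3 is 74° before the step, 106° at the saddle and 128° after the step. The angle C1-Au2-C4 is 178° both at the saddle point and after the step. OrbMol v2 approximates ωB97M-V/def2-TZVPD; a small network taught at that level on similar steps corrected its electronic energies. The energies come next. Gas-phase electronic energy is meant, counted from the starting minimum, except where stated. The step requires a climb of 15.3 kcal/mol in electronic energy to the saddle point and a barrier of 16.7 kcal/mol in free energy (298 K, one atmosphere, low modes after Grimme). The barrier is that of a single initial conformer. The guess for the barrier in electronic energy, 15.0 kcal/mol, proved 0.3 kcal/mol too low. The step ends 3.5 kcal/mol below its start in electronic energy, and the guess for the end minus the start in electronic energy, 1.0 kcal/mol, ended up 4.5 kcal/mol too high. The electronic energies hold no zero-point energy, and the free energy of the step at 298 K comes to 2.3 kcal/mol. The correction enters the electronic energy only, and the thermal terms are the potential's own.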